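`CC(=O)[CH:1]=[N+:4]=[N-:3].C[C:8]1=[C:5](C)C(=O)OC1=O`

The bonds to be made are C1-C8 and N3-C5, and the reaction that calls for them is `CC(=O)[CH:1]=[N+:4]=[N-:3].C[C:8]1=[C:5](C)C(=O)OC1=O>>CC(=O)[C@H:1]1[N:4]=[N:3][C@:5]2(C)C(=O)OC(=O)[C@:8]12C`. The step drawn here, read from left to right, is a 1,3-dipolar cycloaddition of a diazo compound to an alkene.

On the left stand two molecules. The diazo compound `CC(=O)[CH:1]=[N+:4]=[N-:3]` is diazoacetone. Its C1 carries one hydrogen and an acetyl group and is joined by a double bond to N4. N4 has a formal plus charge and is joined by a double bond to the end nitrogen, N3, which has a formal minus charge. The alkene `C[C:8]1=[C:5](C)C(=O)OC1=O` is dimethylmaleic anhydride, a ring of five atoms: C5, C8, two carbonyl carbons and the oxygen between those carbonyl carbons. C8 and C5 are the two alkene carbons, and each bears a methyl group and one of the carbonyl carbons.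

On the right stands one molecule, `CC(=O)[C@H:1]1[N:4]=[N:3][C@:5]2(C)C(=O)OC(=O)[C@:8]12C`. Making the two new bonds uses up a double bond on each partner: C1-N4 drops to a single bond, and C8-C5 drops to a single bond. The formal charges on N4 and N3 are gone in the product as drawn. The new ring has five atoms, C1, N4, N3, C5 and C8, with a double bond between the two nitrogens. It shares C5 and C8 with the anhydride ring, giving a fused pair of rings. Neither C5 nor C8 carries a hydrogen, and the drawing gives a defined configuration at C1, C5 and C8.

Reaction energies are differences between the separate, relaxed molecules of the two sides; the geometries come from B3LYP-D3(BJ)/def2-SVP and stay the same at both levels; the energies are electronic, in the gas phase. For this step the calculation gives a reaction energy of -15.3 kcal/mol at M06-2X/def2-TZVP and of -20.4 kcal/mol at ωB97M-V/def2-TZVP; that is a shift of -5.1 kcal/mol. Among the 719 steps counted for this class, the shift has its median at -4.3 kcal/mol; -4.9 kcal/mol to -3.6 kcal/mol holds eight of ten; among those counted, this step lies under that span. For a further step of this class, the estimate of the reaction energy at ωB97M-V/def2-TZVP is the value at M06-2X/def2-TZVP less 4.3 kcal/mol, usually to within 0.7 kcal/mol, as far as that span reaches from the median; such a margin covers the move from one level to the other and says nothing of the error left at the second. Worked on this step, -15.3 kcal/mol less 4.3 kcal/mol makes -19.6 kcal/mol, against -20.4 kcal/mol at ωB97M-V/def2-TZVP; the difference, 0.8 kcal/mol, is outside the margin.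

How often such an estimate holds was counted on some computed cases of the class; for further cases it may hold less often.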